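`N#CC[C:5]#[N+:2][CH-:3][C:9]1=[C:7]([CH3:10])CCCC1`

The bond to make is H10-C5 and the bond to break is H10-C10, in the reaction `N#CC[C:5]#[N+:2][CH-:3][C:9]1=[C:7]([CH3:10])CCCC1>>N#CC/[CH:5]=[N:2]/[CH:3]=[C:9]1/CCCC[C:7]1=[CH2:10]`. The step drawn here, read from left to right, is a [1,6] shift of hydrogen from a methyl group, cis to the dipole on the far carbon of the vinyl group, to the nitrile carbon of a C-vinyl nitrile ylide, giving a 2-azatriene.

The reactant is built on a six-membered carbon ring with one double bond in it. That double bond is C7-C9. C7 carries the methyl carbon C10, which holds H10 and two further hydrogens. C9 carries C3, a carbon with one hydrogen and a formal negative charge. C3 is joined to N2, which has a formal positive charge and a triple bond to C5. On this side C5 has no hydrogen; its one substituent is a cyanomethyl group.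

The product carries no formal charges. C5 now holds the former H10 beside the cyanomethyl group, and its link to N2 is drawn double. C10 is a methylene end with two hydrogens. C10-C7 rises to a double bond, C9-C3 rises to a double bond, and C7-C9 drops to a single bond. C7 and C9 are neighbours in the ring, and each now carries a double bond to an atom outside it. Read from C10 through C7, C9, C3 and N2 to C5, the chain has double and single bonds in turn.

All energies are electronic energies in the gas phase; one set of geometries, optimised at B3LYP-D3(BJ)/def2-SVP, serves both levels; a reaction energy is the difference between the reactant and the product, each at its lowest located minimum. At B3LYP-D3(BJ)/def2-SVP this step's reaction energy is -18.2 kcal/mol; at ωB97M-V/def2-TZVP it is -22.5 kcal/mol: the reaction energy shifts by -4.3 kcal/mol. For this class (166 counted steps), the median shift is -4.0 kcal/mol, with eight of ten between -5.5 kcal/mol and -2.6 kcal/mol; this step is among those counted and lies inside that span. With a further step of this class in hand, take 4.0 kcal/mol off its reaction energy at B3LYP-D3(BJ)/def2-SVP to estimate the one at ωB97M-V/def2-TZVP, give or take 1.5 kcal/mol (how far that span reaches from its median); the margin tells how well the one level can stand in for the other in this class, not how accurate either is. Applied to this step, the rule turns -18.2 kcal/mol into -22.2 kcal/mol (less 4.0 kcal/mol); the calculation at ωB97M-V/def2-TZVP has -22.5 kcal/mol, 0.3 kcal/mol away, inside the margin; taken over unchanged, the value at B3LYP-D3(BJ)/def2-SVP would lie 4.3 kcal/mol from the one at ωB97M-V/def2-TZVP.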